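`COC(=O)[C@H:1](C(C)C)[C:7](=O)[N:9]=[N+:5]=[N-:3]`

Look with me at the carbon labelled C1. What hangs on C1? A hydrogen, a methyl ester group, an isopropyl group and C7. And what is C7? It is a carbonyl carbon, and beyond it runs an azide chain: N9 stands on C7, N5 stands on N9, and N3 closes the chain, with the formal plus charge on N5 and the formal minus charge on N3. So the starting molecule is an acyl azide with a branched carbon next to its carbonyl group. Here is the whole step as drawn: `COC(=O)[C@H:1](C(C)C)[C:7](=O)[N:9]=[N+:5]=[N-:3]>>COC(=O)[C@H:1](C(C)C)[N:9]=[C:7]=O.[N:5]#[N:3]`.

Now go through the two sides atom by atom. What does C1 carry on the right? The same hydrogen, the same ester group, the same isopropyl group, and N9 in the place of C7. So C1 has exchanged one neighbour for another. And C7? Its neighbours are now N9 and its oxygen, each joined by a double bond. The new group on C1 is an isocyanate. N5 and N3 have left the molecule as `N#N`.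

How many bonds must change? One bond forms, C1-N9. Two bonds break, C1-C7 and N9-N5. Two more change their order: C7-N9 rises to a double bond, and N5-N3 rises to a triple bond. All of this belongs to the same step. Nothing comes in from outside: one molecule goes in, two molecules come out, and every atom on the left turns up on the right. Is there a ring anywhere in the drawn structures? None. None of the ester group's bonds stands among those that change. How high, then, is the saddle point of this step?

Each number in a solvent rests on single points at the gas-phase geometries, in electronic energy at B3LYP-D3(BJ)/def2-SVP, and is set against the gas phase; the barrier is counted from the minimum at the reactant end of the path; up to 0.5 kcal/mol counts as about the same. For this rearrangement the calculation finds a barrier of 34.4 kcal/mol in the gas phase. With the conductor-like model, acetonitrile lowers the barrier by 1.2 kcal/mol; toluene lowers it by 0.6 kcal/mol. With SMD, acetonitrile lowers the barrier by 0.7 kcal/mol; toluene lowers it by 0.2 kcal/mol: the second counts as about the same as in the gas phase. The conductor-like model and SMD lie within 0.5 kcal/mol of each other in the barrier, for each solvent. Charges are IAO charges. The labelled atoms are C1, the carbon bearing the ester and isopropyl groups, the carbonyl carbon C7, and the azide nitrogens N9, N5 and N3; at them C1-N9 forms, C1-C7 and N9-N5 break, C7-N9 rises to a double bond and N5-N3 rises to a triple bond. Signs aside, the labelled atoms bear 0.39 e less charge at the transition state than at the reactant end of the path. Of every 100 steps computed alike whose labelled atoms bear over 0.10 e less charge, signs aside, at the transition state, acetonitrile in the conductor-like model lowers the barrier in 31, leaves it about the same in 36 and raises it in 33: this step is one of the 31 with the lower barrier; in SMD acetonitrile lowers this step's barrier. With the geometries unchanged, a better level, ωB97M-V/def2-TZVP, gives this step a gas-phase barrier of 26.5 kcal/mol.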